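Take the reaction as drawn, `Clc1cccc([C:1](=[CH:3]/[CH:10]=[CH2:4])/[CH:6]=[CH:7]\[CH3:11])c1>>Clc1cccc([C:1](/[CH:3]=[CH:10]\[CH3:4])=[CH:6]/[CH:7]=[CH2:11])c1`, and begin with what sits at its reacting atoms. C11 is a methyl carbon joined to C7, and H11 is one of its three hydrogens. C4 is a methylene end joined to C10. The step drawn here, read from left to right, is a [1,7]-sigmatropic hydrogen shift.

What is this molecule? Walk along the carbon chain from C11 and you pass C7, C6, C1, C3 and C10 and arrive at C4: seven carbon atoms in an open chain. Double bonds join C7 to C6, C1 to C3 and C10 to C4, and single bonds stand between them, which makes the reactant a conjugated triene with a methyl group at one end. Where is the substituent? C1, the middle atom of the chain, bears a benzene ring, and that ring carries a chlorine atom meta to the chain. C1 has no hydrogen of its own, while C3, C6, C7 and C10 bear one hydrogen each. C1 stands three bonds from C11 and three bonds from C4.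

Which bonds change? One bond breaks and one forms: H11-C11 breaks and H11-C4 forms. Along the chain, C7-C6 drops to a single bond, C1-C3 drops to a single bond and C10-C4 drops to a single bond. C11-C7 rises to a double bond, C6-C1 rises to a double bond and C3-C10 rises to a double bond.

What is new in the product? C4 is now a methyl carbon that holds the former H11, and C11 is now a methylene end. With the labels removed, reactant and product are the same structure, `C=C/C=C(\C=C/C)c1cccc(Cl)c1`.

Counted from the reactant at its lowest located minimum: electronic energies, gas phase, geometries from B3LYP-D3(BJ)/def2-SVP throughout. This step's barrier reads 21.0 kcal/mol at B3LYP-D3(BJ)/def2-SVP and 22.9 kcal/mol at B3LYP-D3(BJ)/def2-TZVP, a move by +1.9 kcal/mol. In its class, 210 steps computed alike, the same change comes to +2.2 kcal/mol in the median and to between +1.7 kcal/mol and +2.8 kcal/mol in eight of ten: this step lies inside that span. What to allow for on a next step of this class computed alike: 0.6 kcal/mol around the barrier at B3LYP-D3(BJ)/def2-SVP with the class's median added, as in eight of ten or more of these steps. On this step itself 21.0 kcal/mol with the median added gives 23.2 kcal/mol, 0.3 kcal/mol from the 22.9 kcal/mol at B3LYP-D3(BJ)/def2-TZVP: within that allowance; with nothing added the two barriers lie 1.9 kcal/mol apart; this step is itself among the 210 steps counted.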